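Study note on one step: `C1CC[N:8](CCCOc2cc(c(-c3[nH]c4c(n3)c(C)c(F)cc4)cc2)C)C[C@H]1N.[CH3:1][Br:3]>>Cc1cc(OCCC[N@@+:8]2([CH3:1])CCC[C@H](N)C2)ccc1-c1nc2c(C)c(F)ccc2[nH]1.[Br-:3]`.

The forecaster's first thought on seeing these structures was that two neutral molecules would turn into a charge-separated ion pair. The change drawn is a displacement of halide from an alkyl halide by a tertiary amine. N8 sits in a six-membered ring and is bonded to three carbons. N8-C1 forms and C1-Br3 breaks, so the product side holds a positively charged nitrogen and a bromide ion.

The forecaster reasoned that N8 would attack C1 from the back while bromide left. The forecaster argued that nothing would stabilise the developing charges. So it expected a fairly late and strongly polar transition state. Bromide should be a good leaving group, and the methyl carbon should be open to attack. N8 should be a fairly basic nitrogen. The forecaster thought the alkyl groups on nitrogen would stabilise the positive charge and make the transition state earlier than for a simple ammonia-like nucleophile. The large substrate should help a little more. The forecaster reasoned that the barrier would combine the electronic height of the saddle point with the free-energy cost of bringing two molecules together. For the geometry, the forecaster expected C1-Br3 to be well stretched at the transition state. It expected N8-C1 to be noticeably longer there than in the product.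

Now the calculation. Both geometries and energies stem from the neural network potential OrbMol v2. For the energies, counting starts at the separate molecules, with gas-phase free energy (298 K and 1 atm, low modes after Grimme), save where noted. The two reactants face a barrier of 31.3 kcal/mol. The blind guess of 23.0 kcal/mol for the barrier came out 8.3 kcal/mol too low. The barrier belongs to a single starting conformer.

Next, the bonds. Wiberg bond orders and charges are those of GFN2-xTB. Read one at a time, the two changing bonds carry an N8-C1 bond order of 0.34 at the saddle point and a C1-Br3 bond order of 0.61. By these bond orders, the transition state lies earlier than the fairly late one the forecaster expected.

Then the lengths. The bond that breaks is C1-Br3. Here the optimised structures show a C1-Br3 separation of 1.94 Å at the path's reactant end and C1-Br3 measuring 2.42 Å at the transition state. The guess of 2.45 Å for C1-Br3 proved 0.03 Å too long.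

The bond that forms is N8-C1. For this one the computation yields an N8-C1 separation of 1.49 Å at the product end and N8-C1 measuring 1.99 Å at the saddle point. The guess of 2.08 Å for N8-C1 came out 0.09 Å too long. The potential approximates ωB97M-V in def2-TZVPD.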